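Does the barrier of one ring closure go along with its reaction energy when all we change is a group hanging off a methylene next to an alkyne?

Let us put the 3-furyl member on the board: `C=C/[CH:7]=[N+:9](/C)[CH2-:8].c1cc(C[C:6]#[CH:2])co1>>C=C[C@H:7]1[N:9](C)[CH2:8][CH:2]=[C:6]1Cc1ccoc1`. On the left stands `C=C/[CH:7]=[N+:9](\[CH2-:8])C`. Reading along it, we have a vinyl group on C7, a positive nitrogen N9 that carries a methyl group, and a negative methylene carbon C8 on the other side of N9. Beside it stands the terminal alkyne `[CH:2]#[C:6]Cc1ccoc1`, where C2 carries the hydrogen and C6 carries the substituent.

Now we read across the arrow. Two bonds form, C7-C6 and C8-C2, and the reacting atoms C7, N9, C8, C2 and C6 form a ring of five atoms at the transition state. C7-N9 drops to a single bond. C6-C2 is drawn triple on the left and double on the right. N9 is neutral in the product, and the vinyl group stays on C7 as a spectator in the drawing.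

All of that is shared. The partner with the vinyl group is the same molecule in all four members, and the same five atoms react each time. The atoms that take up the new bonds are carbon throughout.

So where do the members differ? Only on C6, and one carbon removed from it: in all four alkynes C6 bears a methylene, and that methylene bears the varied group. The methoxymethyl member brings `C#CCCOC`, the oxazol-2-yl member brings `C#CCc1ncco1`, and the ethoxy member brings `C#CCOCC`.

We can sort these into two pairs as drawn. The 3-furyl and oxazol-2-yl members put a five-membered ring on the methylene. In the 3-furyl ring the attachment carbon has two carbon neighbours, and in the oxazol-2-yl ring it sits between the ring oxygen and the ring nitrogen. The methoxymethyl and ethoxy members put an open chain there, with one oxygen in it. In the ethoxy member that oxygen stands directly on the methylene, and in the methoxymethyl member a second methylene stands between them.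

How do the barriers come out across these pairs? A word on our energies first: unless the sentence names something else, read every energy as electronic energy at ωB97M-V/def2-TZVP on geometries from B3LYP-D3(BJ)/def2-SVP in the gas phase and every barrier as measured from the separated molecules.

We set one ring member beside one chain member. The barrier in electronic energy above the separated molecules at ωB97M-V/def2-TZVP//B3LYP-D3(BJ)/def2-SVP in the gas phase for the methoxymethyl member, 3.0 kcal/mol, is higher than that for the 3-furyl member, -1.0 kcal/mol.

The remaining two go side by side in the same way. The barrier in electronic energy above the separated molecules at ωB97M-V/def2-TZVP//B3LYP-D3(BJ)/def2-SVP in the gas phase for the oxazol-2-yl member, -1.7 kcal/mol, is lower than that for the ethoxy member, -0.2 kcal/mol.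

Across the whole group the calculation gives a range of 4.7 kcal/mol between the lowest and the highest value of the barrier in electronic energy above the separated molecules at ωB97M-V/def2-TZVP//B3LYP-D3(BJ)/def2-SVP in the gas phase in the series.

What do the saddle points look like? Before we speak of how far a bond has come, bond orders are Wiberg bond orders in the IAO basis, at B3LYP-D3(BJ)/def2-SVP. The transition state is early in all four members.

For the geometry we keep to one order of members. The optimised structures have C7-C6 at 2.63 Å and C8-C2 at 2.30 Å at the transition state of the 3-furyl member, alongside C7-C6 at 2.66 Å and C8-C2 at 2.31 Å at the transition state of the methoxymethyl member. Then come C7-C6 at 2.64 Å and C8-C2 at 2.29 Å at the transition state of the oxazol-2-yl member, and C7-C6 at 2.64 Å and C8-C2 at 2.34 Å at the transition state of the ethoxy member.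

How far has the bond between C8 and C2 come in each? C8-C2 stands at 26% of its change in bond order at the transition state of the 3-furyl member, and C8-C2 stands at 25% of its change in bond order at the transition state of the methoxymethyl member. In the remaining pair, C8-C2 stands at 26% of its change in bond order at the transition state of the oxazol-2-yl member, and C8-C2 stands at 24% of its change in bond order at the transition state of the ethoxy member.

Now we go to the far end of the path and compare the separate product with the separate reactants. The 3-furyl closure comes out with a reaction energy for the 3-furyl member of -84.3 kcal/mol in electronic energy between the separate, relaxed molecules of the two sides at ωB97M-V/def2-TZVP//B3LYP-D3(BJ)/def2-SVP in the gas phase.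

For the methoxymethyl alkyne the calculation has a reaction energy for the methoxymethyl member of -81.1 kcal/mol in electronic energy between the separate, relaxed molecules of the two sides at ωB97M-V/def2-TZVP//B3LYP-D3(BJ)/def2-SVP in the gas phase.

The oxazol-2-yl alkyne brings a reaction energy for the oxazol-2-yl member of -85.0 kcal/mol in electronic energy between the separate, relaxed molecules of the two sides at ωB97M-V/def2-TZVP//B3LYP-D3(BJ)/def2-SVP in the gas phase.

On the board beside these we write a reaction energy for the ethoxy member of -83.4 kcal/mol in electronic energy between the separate, relaxed molecules of the two sides at ωB97M-V/def2-TZVP//B3LYP-D3(BJ)/def2-SVP in the gas phase.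

Does the reaction energy go along with the barrier among these four?

Among the four members, in every pair that differs in both, the lower barrier in electronic energy above the separated molecules at ωB97M-V/def2-TZVP//B3LYP-D3(BJ)/def2-SVP in the gas phase goes with the lower reaction energy between the separate, relaxed molecules of the two sides.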